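`C[C@@H:1]1[CH2:3][C@@:9]1(C)[C:2](N)=O`

At the transition state the reacting atoms C1, C3, C2 and C9 form a ring of four atoms, and every bond that changes in this step lies in that ring. A sceptic begins with what can be checked by eye, the drawing of the step: `C[C@@H:1]1[CH2:3][C@@:9]1(C)[C:2](N)=O>>C/[CH:1]=[C:9](\C)[CH2:3][C:2](N)=O`.

On the left, C1, C3 and C9 are joined in a three-membered ring. C1 carries a methyl group and a hydrogen, C9 carries a methyl group and the amide carbon C2, and C3 is the methylene of the ring. On the right the ring is gone: C2 stands on C3, and C1 and C9 share a double bond. Read off the two drawings, C3-C2 forms, C9-C2 breaks, C1-C3 breaks, and C9-C1 rises to a double bond. The amide carbon has changed partners, from C9 to C3. One bond forms and two break. A drawing holds a sceptic for only so long: heights and a sequence have to come from the calculation.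

Two conventions apply to all that comes. Barriers are counted from the minimum at the reactant end of the path; unless something else is named they are given in electronic energy, in the gas phase, at B3LYP-D3(BJ)/def2-SVP. For the bonds, the charges are IAO charges and the bond orders are of Wiberg's kind, in the IAO basis.

Look at C2, the atom that changes partners. How far is it from C3, and what do C9-C2 and C1-C3 look like? 2% into the stretch of the path in which the bonds change, the electronic energy at B3LYP-D3(BJ)/def2-SVP in the gas phase stands at 36.6 kcal/mol above the minimum at the reactant end of the path; C3-C2 is 2.11 Å long (bond order 0.12), C9-C2 is 1.48 Å long (0.98), C1-C3 is 1.63 Å long (0.93).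

Where on this stretch does the transition state lie? The transition state lies at 57% of the stretch of the path in which the bonds change. And how high is it? The calculation finds a barrier in electronic energy above the minimum at the reactant end of the path at B3LYP-D3(BJ)/def2-SVP in the gas phase that comes to 89.3 kcal/mol. Beside it stands a barrier in electronic energy above the minimum at the reactant end of the path at ωB97M-V/def2-TZVP//B3LYP-D3(BJ)/def2-SVP in the gas phase that comes to 86.3 kcal/mol.

How far have C3-C2, C9-C2 and C1-C3 moved at that saddle point? The three forming and breaking bonds have made 56% of their change in bond order at the transition state, on average: by that measure (under 40% early, over 60% late) it is central; where it lies on the way, in per cent of the stretch, is another measure.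

Do these bonds change together or one after the other? Along the path C3-C2 changes before C9-C2, and along the path C1-C3 changes before C9-C2. Where, then, does each reach the midpoint of its change? C3-C2 reaches half of its change at 36% of the stretch of the path in which the bonds change; C9-C2 reaches half of its change at 75% of that stretch; C1-C3 reaches half of its change at 50% of that stretch. The path has a single stage.

What remains of C9-C2 and C1-C3, the two bonds that must break? 76% into the stretch of the path in which the bonds change, the electronic energy at B3LYP-D3(BJ)/def2-SVP in the gas phase stands at 81.9 kcal/mol above the minimum at the reactant end of the path; C3-C2 is 1.48 Å long (bond order 0.97), C9-C2 is 1.77 Å long (0.47), C1-C3 is 2.23 Å long (0.14). At 76% of that stretch the path is not yet at its end: the energy there lies 84.9 kcal/mol above the minimum at the product end of the path. The calculation assigns the step a reaction energy of -3.0 kcal/mol in electronic energy between the minima at the two ends of the path at B3LYP-D3(BJ)/def2-SVP in the gas phase.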